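The forecaster thought of the five-membered ring before anything else. The step as drawn is `CC[n:5]1[n:2][c:3](-c2cccnc2)[o:4][c:1]1=O>>CC[N-:5][N+:2]#[C:3]c1cccnc1.O=[C:1]=[O:4]`. As drawn, from left to right, this step is a loss of carbon dioxide from a 1,3,4-oxadiazol-2(3H)-one to a nitrile imine.

What do the structures show? The ring runs from C1 through N5, N2, C3 and O4 back to C1. C1 also carries a doubly bonded oxygen outside the ring, N5 carries the ethyl group and C3 carries the pyridyl ring. Two bonds break, C3-O4 and N5-C1, and O4 leaves with C1 in carbon dioxide. N2 and N5 stay with C3 in the nitrile imine.

What should the step cost? The forecaster reasoned that the forward step should be clearly uphill because the nitrile imine would be a high-energy species and carbon dioxide very stable, though the second reason is mistaken, as a stable product makes a step less uphill. It judged that neither the pyridyl ring nor the ethyl group would give enough stabilization to make the loss of carbon dioxide easy. It argued that breaking two strong sigma bonds should be costly. The forecaster inferred its figure for the barrier from those costs.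

How far should the two bonds stretch? The forecaster pictured both ring bonds stretched at the saddle point. It reasoned that N5-C1 should be the longer of the two because the nitrogen lone pair would already be released and carbon dioxide would be nearly formed. It expected C3-O4 to trail because the triple bond at C3 would be only partly developed.

Where on the path should the transition state stand? The forecaster concluded that the transition state would be late because the step would be uphill and the stretching extensive.

What does the calculation say of the energy? Unless the sentence names something else, read every energy as electronic energy at PBE0-D3(BJ)/def2-TZVP on geometries from B3LYP-D3(BJ)/def2-SVP in the gas phase and every barrier as measured from the reactant at its lowest located minimum. For the two ends of the step, the computed figure is a 51.5 kcal/mol reaction energy between the separate, relaxed molecules of the two sides, in electronic energy at PBE0-D3(BJ)/def2-TZVP//B3LYP-D3(BJ)/def2-SVP in the gas phase. The climb to the transition state has a barrier that comes to 59.1 kcal/mol above the reactant at its lowest located minimum, in electronic energy at PBE0-D3(BJ)/def2-TZVP//B3LYP-D3(BJ)/def2-SVP in the gas phase. The blind forecast of 40.0 kcal/mol for the barrier in electronic energy above the reactant at its lowest located minimum at PBE0-D3(BJ)/def2-TZVP//B3LYP-D3(BJ)/def2-SVP in the gas phase was 19.1 kcal/mol too low.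

What of the geometry? One bond to ask about is C3-O4. The optimised structures have a C3-O4 distance of 1.36 Å at the reactant end of the path and a C3-O4 distance of 2.48 Å at the transition state. The forecast of 2.05 Å for C3-O4 was 0.43 Å too short.

The other bond is N5-C1. Here the calculation has an N5-C1 distance of 1.37 Å at the reactant end of the path and an N5-C1 distance of 1.67 Å at the transition state. The forecast of 2.20 Å for N5-C1 was 0.53 Å too long.

Where does charge collect as the ring opens? The charges are IAO charges and the bond orders are of Wiberg's kind, in the IAO basis, at B3LYP-D3(BJ)/def2-SVP. The oxygen that leaves the ring carries a charge of -0.31 e on O4 at the reactant end of the path and then a charge of -0.53 e on O4 at the transition state. N5 carries a charge of -0.06 e on N5 at the reactant end of the path and then a charge of -0.13 e on N5 at the transition state. Among the ring carbons, C1 has a charge of 0.53 e on C1 at the reactant end of the path and then a charge of 0.57 e on C1 at the transition state. C3 has a charge of 0.30 e on C3 at the reactant end of the path and then a charge of 0.22 e on C3 at the transition state.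

What do the remaining ring bonds look like at the top of the path? The computed structure has a C3-N2 bond order of 2.21, a C1-O4 bond order of 1.58 and an N2-N5 bond order of 1.27.

How far have the two breaking bonds come by then? The bond order of C3-O4 at the transition state, 0.11, is smaller than that of N5-C1, 0.61. C3-O4 stands at 90% of its change in bond order at the transition state, and N5-C1 stands at 48% of its change in bond order. On average the two breaking bonds stand at 69% of their change in bond order. The two breaking bonds share a synchronicity of 0.70 at the transition state. As for the course of the step, the path has a single stage, and along the path N5-C1 lags behind C3-O4. The forecast that N5-C1 would be the longer bond and C3-O4 would trail does not hold. The blind forecast that the transition state would be late holds: the saddle point is late.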